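What exactly changes, atom by atom, between the two sides of this step? Let us read it from the drawing: `C[B:2](C)[O:3][C:1](C(F)(F)F)=[CH2:8].[CH2:4]=[O:7]>>C[B:2](C)[O:7][CH2:4][CH2:8][C:1](C(F)(F)F)=[O:3]`. The step drawn here, read from left to right, is an aldol addition of a boron enolate to an aldehyde over a ring of six in which boron passes from the enolate's oxygen to the aldehyde's. On the left, the enolate is `[CH2:8]=[C:1]([O:3][B:2](C)C)C(F)(F)F`. Its reacting carbon C8 is a methylene end with two hydrogens, and its one neighbour is C1. That carbon C1 bears a trifluoromethyl group and O3, and O3 is bonded to B2, which carries two methyl groups. The aldehyde is `[CH2:4]=[O:7]`, which is formaldehyde: its carbon C4 is a methylene end as well, with two hydrogens and with O7 as its one other partner. Neither molecule on the left contains a ring as drawn. On the right stands a single open-chain molecule, `C[B:2](C)[O:7][CH2:4][CH2:8][C:1](=[O:3])C(F)(F)F`. It is a ketone at C1, beside the trifluoromethyl group, and C4 and C8 are two methylene groups in its chain, with the boron and its two methyl groups at the other end, on O7. Two bonds are new on the product side, C8-C4 and B2-O7, and O3-B2 is gone. The C1-O3 bond rises to a double bond, C8-C1 drops to a single bond, and O7-C4 drops to a single bond. Both levels are run on one set of geometries, from B3LYP-D3(BJ)/def2-SVP; by reaction energy is meant the difference between the separate, relaxed molecules of the two sides; electronic energies in the gas phase are used throughout. For this step the calculation gives a reaction energy of -30.4 kcal/mol at M06-2X/def2-TZVP and of -30.8 kcal/mol at ωB97M-V/def2-TZVP, a shift of -0.4 kcal/mol. Among the 54 steps counted for this class, the shift has its median at -0.7 kcal/mol; -1.0 kcal/mol to -0.2 kcal/mol holds eight of ten; this step, one of those counted, lies inside that span. For a further step in this class, its reaction energy at M06-2X/def2-TZVP less 0.7 kcal/mol stands for the one at ωB97M-V/def2-TZVP, usually to within 0.5 kcal/mol, as far as that span reaches from the median; the margin tells how well the one level can stand in for the other in this class, not how accurate either is. Applied to this step, the rule turns -30.4 kcal/mol into -31.1 kcal/mol (less 0.7 kcal/mol), against -30.8 kcal/mol at ωB97M-V/def2-TZVP, 0.3 kcal/mol away, inside the margin.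

How often such an estimate holds was counted on some computed cases of the class; for further cases it may hold less often.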